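Which groups sit on the atoms that react in `C[C:8]#[N+:3][CH2-:2].COc1ccccc1[C:4]#[C:5]C>>COc1ccccc1[C:4]1=[C:5](C)[CH2:2][N:3]=[C:8]1C`? C8 carries a methyl group and is bound to N3, which is bound to the methylene end C2. N3 bears a formal positive charge and C2 a formal negative one. C4 carries the ortho-methoxyphenyl ring and C5 a methyl group. The new bonds are C8-C4 and C2-C5. The step drawn here, read from left to right, is a 1,3-dipolar cycloaddition of a nitrile ylide to an alkyne.

What should the barrier look like from these structures? The forecaster reasoned that nitrile ylides rank among the most reactive dipoles. It took C2 for the nucleophilic end, probably mistakenly, since in such a nitrile ylide that is usually the nitrile carbon C8, and thought the C2 end and a small frontier gap would keep the climb low. The methyl groups on both molecules and the ortho methoxy group were expected to push it up again.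

And the energy of the whole step? The forecaster expected a great release of energy, since an alkyne pi bond and a weak, charge-separated ylide would give way to two strong carbon-carbon sigma bonds. It judged that the gain would stay short of what forming an aromatic ring would release.

How high is the barrier in the calculation? The level is ωB97M-V/def2-TZVP//B3LYP-D3(BJ)/def2-SVP in the gas phase and the energies are given in electronic energy, unless something else is named; a barrier is counted from the separated molecules. The calculation finds an 8.7 kcal/mol barrier in electronic energy above the separated molecules at ωB97M-V/def2-TZVP//B3LYP-D3(BJ)/def2-SVP in the gas phase. The blind forecast of 10.0 kcal/mol for the barrier in electronic energy above the separated molecules at ωB97M-V/def2-TZVP//B3LYP-D3(BJ)/def2-SVP in the gas phase came out 1.3 kcal/mol too high, which counts as a hit.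

From where is that climb counted? So far the zero has been the separated molecules. The other zero is the complex of the two molecules. Seen from there, the saddle point carries a 14.7 kcal/mol barrier in electronic energy above the complex of the two partners at ωB97M-V/def2-TZVP//B3LYP-D3(BJ)/def2-SVP in the gas phase. The level of the geometry offers its own view of the distance between the two zeros. Counted from the complex of the two partners the barrier in electronic energy at B3LYP-D3(BJ)/def2-SVP in the gas phase is 7.9 kcal/mol higher than counted from the separated molecules. Keep basis-set superposition in mind: with a double-zeta basis, partners that sit close use each other's basis functions, so the complex and the saddle point both come out a few kcal/mol too low relative to the separated molecules.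

What do other levels make of the same geometries? With the saddle point and the minima on both sides kept as optimised at B3LYP-D3(BJ)/def2-SVP, the barrier in electronic energy above the separated molecules in the gas phase comes to 5.9 kcal/mol at B3LYP-D3(BJ)/def2-SVP, 6.6 kcal/mol at M06-2X/6-31G(d), 9.1 kcal/mol at M06-2X/def2-TZVP, 8.2 kcal/mol at ωB97X-D/def2-SVP and 8.7 kcal/mol at ωB97M-V/def2-TZVP. Three shifts set these levels against the geometry's own. First, set against B3LYP-D3(BJ)/def2-SVP, M06-2X/6-31G(d)//B3LYP-D3(BJ)/def2-SVP moves the barrier, counted from the separated molecules, by 0.7 kcal/mol, which counts as about the same, both in electronic energy in the gas phase. Next, set against B3LYP-D3(BJ)/def2-SVP, ωB97X-D/def2-SVP//B3LYP-D3(BJ)/def2-SVP raises the barrier, counted from the separated molecules, by 2.3 kcal/mol, both in electronic energy in the gas phase. Last, set against B3LYP-D3(BJ)/def2-SVP, M06-2X/def2-TZVP//B3LYP-D3(BJ)/def2-SVP raises the barrier, counted from the separated molecules, by 3.2 kcal/mol, both in electronic energy in the gas phase.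

Where does the step lead? The path ends with a -83.3 kcal/mol reaction energy in electronic energy between the minima at the two ends of the path at B3LYP-D3(BJ)/def2-SVP in the gas phase. Its ends also show a -90.1 kcal/mol reaction energy in electronic energy between the minima at the two ends of the path at ωB97M-V/def2-TZVP//B3LYP-D3(BJ)/def2-SVP in the gas phase. The molecules on their own show a -96.1 kcal/mol reaction energy in electronic energy between the separate, relaxed molecules of the two sides at ωB97M-V/def2-TZVP//B3LYP-D3(BJ)/def2-SVP in the gas phase. The blind forecast of -65.0 kcal/mol for the reaction energy in electronic energy between the separate, relaxed molecules of the two sides at ωB97M-V/def2-TZVP//B3LYP-D3(BJ)/def2-SVP in the gas phase came out 31.1 kcal/mol too high.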